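`O=[N+]([O-])c1ccc([C:3]#[CH:7])cc1.C[S:9][OH:5]`

Three bonds concern us at this board: C3-H5 and C7-S9 have to be made, O5-H5 has to be broken, and we write them into the reaction as drawn: `O=[N+]([O-])c1ccc([C:3]#[CH:7])cc1.C[S:9][OH:5]>>C[S@@:9](/[CH:7]=[CH:3]/c1ccc([N+](=O)[O-])cc1)=[O:5]`. As drawn, from left to right, this step is a syn addition of a sulfenic acid to an alkyne over five centres, giving the vinyl sulfoxide. Let us stay with the drawing for a moment and read it atom by atom. On the left, C3 and C7 are joined by a triple bond. C3 carries the benzene ring, which has its nitro group at the opposite ring position, and C7 carries a hydrogen of its own. In the partner, S9 stands between a methyl group and O5, and H5 sits on O5. On the right, C3 and C7 are joined by a double bond, C3 holds the former H5, and C7 holds S9. O5 is now doubly bonded to S9, and the methyl group stays where it was. So H5 has to travel from O5 to C3, and S9 has to reach C7.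

We need two conventions on the board before we walk along the path. Barriers are counted from the complex of the two partners; unless something else is named they are given in electronic energy, in the gas phase, at B3LYP-D3(BJ)/def2-SVP. Also, by bond order is meant the Wiberg bond order in the IAO basis.

Where on the path does the transition state lie? The transition state is reached at 50% of the stretch of the path in which the bonds change. We stop there and look at C3-H5, C7-S9 and O5-H5, the three bonds we started from. 50% of the way along the stretch of the path in which the bonds change the electronic energy at B3LYP-D3(BJ)/def2-SVP in the gas phase lies 17.8 kcal/mol above the complex of the two partners; C3-H5 measures 1.59 Å (bond order 0.25), C7-S9 measures 2.20 Å (0.50), O5-H5 measures 1.09 Å (0.61). The climb to this saddle point comes out as a barrier of 17.8 kcal/mol at B3LYP-D3(BJ)/def2-SVP in the gas phase, in electronic energy, above the complex of the two partners. Beside it we set a barrier of 18.7 kcal/mol at ωB97M-V/def2-TZVP//B3LYP-D3(BJ)/def2-SVP in the gas phase, in electronic energy, above the complex of the two partners.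

How far have the three bonds come at this saddle point, taken as a set? Early or late is judged here by the bond orders: on average the three forming and breaking bonds have come 37% of their way at the transition state (early under 40%, late over 60%), which makes it early; the place on the way, in per cent of the stretch, is a second measure.

Do O5-H5 and C3-H5, the two bonds at H5, change together or one after the other? Along the path O5-H5 and C3-H5 change together. O5-H5 and C3-H5 are about equally far along at the transition state.

And where does C7-S9 stand against those two at the transition state? At the transition state, C7-S9 is further along than O5-H5, and at the transition state, C3-H5 is less advanced than C7-S9. The path runs in one stage.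

We keep our eye on C3-H5, C7-S9 and O5-H5 and move on along the stretch. 99% of the way along the stretch of the path in which the bonds change the electronic energy at B3LYP-D3(BJ)/def2-SVP in the gas phase lies 6.4 kcal/mol below the complex of the two partners; C3-H5 measures 1.11 Å (bond order 0.85), C7-S9 measures 1.85 Å (0.84), O5-H5 measures 1.92 Å (0.06). The path goes on beyond the point at 99% of that stretch: the energy there is still 10.8 kcal/mol above the minimum at the product end of the path. In the calculation the step has a -17.2 kcal/mol reaction energy at B3LYP-D3(BJ)/def2-SVP in the gas phase, in electronic energy, between the minima at the two ends of the path. A basis as small as def2-SVP describes oxidised sulfur poorly. With the geometries unchanged, a better level, ωB97M-V/def2-TZVP, gives this step a reaction energy of -25.6 kcal/mol.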